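The forecaster pictured a single transition state for `CC(C)[N:6]=[N+:3]=[N-:8].C[C:4]#[CH:5]>>CC(C)[n:6]1[n:3][n:8][c:4](C)[cH:5]1`. As drawn, from left to right, this step is a 1,3-dipolar cycloaddition of an azide to an alkyne. Partner A is `CC(C)[N:6]=[N+:3]=[N-:8]`, which bears N3, N6 and N8, and partner B is `[CH:5]#[C:4]C`, which bears C4 and C5.

I read the drawing before I trust anyone. The isopropyl group stands on N6, at one end of the azide chain. N8 is the bare terminal nitrogen, and N3 stands between them. In the alkyne, C4 bears the methyl group and C5 bears the hydrogen. I pair the ends as drawn. N6 must bond to C5, and N8 must bond to C4. Those are the two bonds that form, and nothing is drawn as breaking. The product `Cc1cn(C(C)C)nn1` is a five-membered ring. It holds three nitrogens and two carbons.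

Now I follow the forecaster's reasoning. The forecaster reasoned that both partners were electronically unactivated. It concluded that the barrier should come out high. The forecaster reasoned that the methyl group on C4 should slow the approach of N8. It expected N6 to reach C5 more easily at the unsubstituted end. It expected the two forming distances to be fairly similar, with N6-C5 slightly shorter. The forecaster argued that a strongly downhill step to the ring should put the saddle point at roughly equal distance from both ends. It judged the transition state central.

I take these commitments one at a time, energy first. To speak of energy I need a setting: the setting, unless another is named: electronic energy, ωB97M-V/def2-TZVP//B3LYP-D3(BJ)/def2-SVP, the gas phase, with a barrier measured from the separated molecules. Which pair of frontier orbitals lies closer? The gap from the HOMO of partner B to the LUMO of partner A at B3LYP-D3(BJ)/def2-SVP, 6.7 eV, is smaller than the gap from the HOMO of partner A to the LUMO of partner B at B3LYP-D3(BJ)/def2-SVP, 8.2 eV.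

Now the cost of the climb. I split it into what the partners spend on distortion and what their interaction returns. The 18.8 kcal/mol of electronic energy to distort partner A, the 8.1 kcal/mol of electronic energy to distort partner B and the electronic interaction energy of -11.7 kcal/mol between them add up to the barrier of 15.2 kcal/mol in electronic energy above the separated molecules at B3LYP-D3(BJ)/def2-SVP in the gas phase. For the step from left to right, the calculation has a reaction energy that comes to -73.7 kcal/mol in electronic energy between the separate, relaxed molecules of the two sides at ωB97M-V/def2-TZVP//B3LYP-D3(BJ)/def2-SVP in the gas phase. Now I commit to one climb. The figure I judge is a barrier of 20.9 kcal/mol in electronic energy above the separated molecules at ωB97M-V/def2-TZVP//B3LYP-D3(BJ)/def2-SVP in the gas phase. The blind forecast of 27.0 kcal/mol for the barrier in electronic energy above the separated molecules at ωB97M-V/def2-TZVP//B3LYP-D3(BJ)/def2-SVP in the gas phase lies 6.1 kcal/mol over the calculated value.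

Next I go to the saddle point itself. It is a true saddle, with a single imaginary frequency of 430i cm-1. What are the two forming distances? I start at the terminal alkyne carbon. The optimised structure has N6-C5 at 2.17 Å at the transition state. The forecast of 2.20 Å for N6-C5 is 0.03 Å longer than the calculated value and counts as a hit. Now the bond to the methyl-bearing carbon. The same structure gives N8-C4 at 2.21 Å. The forecast of 2.27 Å for N8-C4 is 0.06 Å longer than the calculated value and counts as a hit. The product gives me a yardstick: it has N6-C5 at 1.36 Å at the product end of the path and N8-C4 at 1.37 Å.

Lengths are one measure. Next I want the electrons. Charges are IAO charges and bond orders are Wiberg bond orders in the IAO basis, at B3LYP-D3(BJ)/def2-SVP. Does charge pass between the partners? The saddle point carries a net charge of 0.00 e on partner A at the transition state and a net charge of 0.00 e on partner B at the transition state. On the atoms, N6 starts with a charge of -0.30 e on N6 at the reactant end of the path and arrives at a charge of -0.20 e on N6 at the transition state. The terminal nitrogen starts with a charge of -0.21 e on N8 at the reactant end of the path and arrives at a charge of -0.18 e on N8 at the transition state.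

Then the bonds. The new bonds show N6-C5 with a bond order of 0.29 and N8-C4 with a bond order of 0.28. The alkyne and azide bonds show C5-C4 with a bond order of 2.54 and N3-N8 with a bond order of 2.12. I check the motion too. Of the stretching of the two forming bonds in the imaginary mode, N6-C5 makes up 38%. The forming pair shows a synchronicity of 0.96 at the transition state. Along the path N6-C5 and N8-C4 change together. The path runs in one stage.

How far along are they? N6-C5 has covered 23% of the way to its product bond order at the transition state, and N8-C4 has covered 21% of the way to its product bond order. The two forming bonds have made 22% of their change in bond order on average. That brings me to the position of the saddle point. The blind forecast that the transition state would be central does not hold: the saddle point is early.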